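Which bonds change in `Br[C:2]#[N+:7][O-:1].COC(=O)[C:5]#[C:3]C(C)(C)C>>COC(=O)[c:5]1[o:1][n:7][c:2](Br)[c:3]1C(C)(C)C`, and how is the barrier of this step to be read?

Start with the ring of five atoms that the reacting atoms form at the saddle point: O1, N7, C2, C3 and C5. As drawn, from left to right, this step is a 1,3-dipolar cycloaddition of a nitrile oxide to an alkyne.

Take the molecules one at a time. In `[O-:1][N+:7]#[C:2]Br` the heavy atoms run in an unbranched chain: bromine, C2, N7, O1. A triple bond joins C2 to N7, N7 bears a formal positive charge, and O1, bonded to N7 alone, bears a formal negative charge. Bromine is the one other neighbour of C2.

The partner, `COC(=O)[C:5]#[C:3]C(C)(C)C`, has its triple bond between C3 and C5. C5 bears the methyl ester group, attached through the carbonyl carbon. C3 bears the tert-butyl group, attached through its quaternary carbon. Neither alkyne carbon carries a hydrogen.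

Two bonds form, and the labels say which ends meet. C2-C3 forms between the carbon that bears bromine and the carbon that bears the tert-butyl group. O1-C5 forms between the oxygen and the carbon that bears the ester group. The triple bond C2-N7 becomes a double bond, and the triple bond C3-C5 also becomes a double bond.

The product, `COC(=O)[c:5]1[o:1][n:7][c:2](Br)[c:3]1C(C)(C)C`, is an isoxazole whose new ring is closed by C2-C3 and O1-C5. In it C2 bears bromine, C3 the tert-butyl group and C5 the ester group, and neither N7 nor O1 carries a formal charge.

Counted from the separated molecules; in this class two molecules meet at the saddle point; all at B3LYP-D3(BJ)/def2-SVP in the gas phase, the geometries and harmonic frequencies too. The energy that vibrations keep at absolute zero, the zero-point energy, differs between starting point and saddle point: that difference is added. In electronic energy 9.2 kcal/mol, with zero-point energy 9.6 kcal/mol: this reaction's correction comes to +0.4 kcal/mol. 118 reactions counted for the class: a median correction of +0.6 kcal/mol, four in five between +0.3 kcal/mol and +1.0 kcal/mol. A margin of 0.4 kcal/mol around the electronic barrier plus 0.6 kcal/mol took in at least four in five of these reactions: keep it for a further reaction. This reaction's own sum, 9.8 kcal/mol, misses the computed 9.6 kcal/mol by 0.2 kcal/mol: inside the margin.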